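In `COC[C@@H:6]1[O:3][O:4][O:2][CH2:8]1>>[O+:2]([O-:4])=[CH2:8].COC[CH:6]=[O:3]`, the bonds that have to break are C8-C6 and O4-O3. As drawn, from left to right, this step is a cycloreversion of a primary ozonide to a carbonyl oxide and a carbonyl compound. The reactant `COC[C@H:6]1[CH2:8][O:2][O:4][O:3]1` is a five-membered ring of three oxygen atoms in a chain and two carbon atoms. In this ring, O3 is attached to C6, O2 is attached to C8, and O4 stands between O3 and O2. C6 carries one hydrogen and a methoxymethyl group and is a stereocentre as drawn; C8 is a methylene carbon. The product side consists of two separate molecules. The carbonyl oxide `[CH2:8]=[O+:2][O-:4]` contains C8, O2 and O4, with a formal positive charge on O2 and a formal negative charge on O4. The aldehyde `COC[CH:6]=[O:3]` contains C6 and O3, and the stereocentre at C6 is gone. C8-O2 rises to a double bond, and O3-C6 rises to a double bond. No bond joins atoms that are unbonded in the reactant. All energies are electronic energies in the gas phase; one set of geometries, optimised at B3LYP-D3(BJ)/def2-SVP, serves both levels; by reaction energy is meant the difference between the separate, relaxed molecules of the two sides. From B3LYP-D3(BJ)/def2-SVP to B3LYP-D3(BJ)/def2-TZVP this step's reaction energy goes from 7.8 kcal/mol to 3.4 kcal/mol; the shift is -4.4 kcal/mol. In this class, with 31 steps counted, the median shift is -5.3 kcal/mol, with eight of ten between -6.1 kcal/mol and -4.4 kcal/mol; this step is among those counted and lies at the upper end of that span. For a further step of this class, the estimate of the reaction energy at B3LYP-D3(BJ)/def2-TZVP is the value at B3LYP-D3(BJ)/def2-SVP less 5.3 kcal/mol, with a margin of 0.9 kcal/mol, that span's farthest reach from its median; that margin is on the change of level alone. Worked on this step, 7.8 kcal/mol less 5.3 kcal/mol makes 2.5 kcal/mol; the calculation at B3LYP-D3(BJ)/def2-TZVP has 3.4 kcal/mol; the difference, 0.9 kcal/mol, is inside the margin.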